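`FC(F)(F)[C:7]([CH:9]=[C:4]=[O:10])=[O:6].[CH2:5]=[O:1]>>FC(F)(F)[C:7]1=[CH:9][C:4](=[O:10])[O:1][CH2:5][O:6]1`

`COc1ccc([C:7](=[O:6])[CH:9]=[C:4]=[O:10])cc1.[CH2:5]=[O:1]>>COc1ccc([C:7]2=[CH:9][C:4](=[O:10])[O:1][CH2:5][O:6]2)cc1`

The pair shown is made of two reactions of a single class: each time, from left to right as drawn, a [4+2] cycloaddition of an alpha-oxoketene with a carbonyl compound to a 1,3-dioxin-4-one.

Same in the trifluoromethyl member and the 4-methoxyphenyl member: formaldehyde as one molecule on the left-hand side, with C5 double-bonded to O1, and a ketene chain in the other molecule, with C4 double-bonded to both O10 and C9. C9 carries one hydrogen and is joined to C7, a ketone carbon double-bonded to O6. Each left-hand side is two separate molecules; each right-hand side is one molecule with a six-membered ring. Its ring atoms in order are C7, C9, C4, O1, C5 and O6.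

New on the right-hand side, in both members: the bonds O6-C5 and C4-O1. C5-O1 drops to a single bond, as do O6-C7 and C9-C4, and C7-C9 rises to a double bond. Note to self: what is gone is the double bond in each of those three pairs of atoms, and no pair comes apart.

The one changed group sits on C7. The trifluoromethyl member has a carbon with three fluorines there. The 4-methoxyphenyl member has a benzene ring joined through one ring carbon, with the methoxy group on the ring carbon opposite. On the left-hand side the group sits directly on the ketone carbon C7, an atom whose bonds change. On the right-hand side it sits on that same atom, now a ring atom bonded to O6 and double-bonded to C9.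

One definition serves both members: right-hand side less left-hand side, taken between the separate, relaxed molecules of the two sides; the same structures, those optimised at B3LYP-D3(BJ)/def2-SVP, are used at both levels; which member has the lower, that is the more negative, reaction energy is said only for differences above 1.0 kcal/mol; the reaction energies compared are electronic ones, for the gas phase.

At B3LYP-D3(BJ)/def2-SVP, -35.2 kcal/mol is computed as the reaction energy of the trifluoromethyl member, -36.9 kcal/mol as that of the 4-methoxyphenyl member, so that the 4-methoxyphenyl member lies 1.7 kcal/mol lower.

Taken at B3LYP-D3(BJ)/def2-TZVP, the reaction energy is -28.8 kcal/mol in the trifluoromethyl member's case and -30.6 kcal/mol in the 4-methoxyphenyl member's; the two differ by 1.8 kcal/mol, with the 4-methoxyphenyl member the lower.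

The 4-methoxyphenyl member's reaction energy less the trifluoromethyl member's equals the energy of an exchange on paper, in which the 4-methoxyphenyl member's reaction runs forwards and the trifluoromethyl member's backwards.

Putting B3LYP-D3(BJ)/def2-TZVP in place of B3LYP-D3(BJ)/def2-SVP shifts the trifluoromethyl member's reaction energy by +6.4 kcal/mol and the 4-methoxyphenyl member's by +6.3 kcal/mol: the difference goes from -1.7 kcal/mol to -1.8 kcal/mol, a change of 0.1 kcal/mol.

From 470 reactions of this class 828 pairs were formed and counted: the median sizes are 7.5 kcal/mol for the shift of a reaction energy and 0.5 kcal/mol for the change of a difference; in eight pairs out of ten the change stays at 1.0 kcal/mol or less; for the 555 pairs that can be ranked at B3LYP-D3(BJ)/def2-SVP, the ranking at B3LYP-D3(BJ)/def2-TZVP is the same in 506, reversed in none and too close to call in 49; the pairs counted for the class include this pair.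

In the case of one more pair from this class, take the difference at B3LYP-D3(BJ)/def2-TZVP to be its value at B3LYP-D3(BJ)/def2-SVP: within 1.0 kcal/mol of that value eight times out of ten; in 506 of the 555 ranked pairs the lower member stays the same; for a single reaction energy the median shift is 7.5 kcal/mol: at least twice a difference's 0.5 kcal/mol; the counts compare one setting with the other and give no verdict on either level.

This pair: a change of 0.1 kcal/mol in the difference, within the 1.0 kcal/mol that covers eight pairs in ten; the ranking is the same both times: the 4-methoxyphenyl member lies lower at B3LYP-D3(BJ)/def2-SVP and at B3LYP-D3(BJ)/def2-TZVP.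

How often such an estimate holds was counted on some computed cases of the class; for further cases it may hold less often.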